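In `C[C:5](C)=[S+:4][O-:7].Fc1ccc([C:9]#[CH:8])cc1>>C[C:5]1(C)[S:4][O:7][CH:8]=[C:9]1c1ccc(F)cc1` two bonds have to be made, C5-C9 and O7-C8, and none is drawn as broken.

As drawn, from left to right, this step is a 1,3-dipolar cycloaddition of a sulfine (a thiocarbonyl oxide) to an alkyne.

On the left, C5 carries two methyl groups and is double-bonded to S4, which bears the formal positive charge. O7 is single-bonded to S4 and bears the formal negative charge. The partner is a terminal alkyne, with a triple bond between C8 and C9: C8 carries the hydrogen, and C9 carries the fluorophenyl ring, whose fluorine stands para to C9. The new bond C5-C9 therefore joins the dimethyl carbon to the alkyne carbon that bears the ring, and the new bond O7-C8 joins the oxygen to the alkyne carbon that bears the hydrogen.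

On the right, one sulfur, one oxygen and three carbons make up a ring of five atoms, linked C5, S4, O7, C8, C9 and back to C5. C5-C9 and O7-C8 close that ring. C5-S4 drops to a single bond, and C9-C8 is drawn as a double bond. The formal charges are gone from the drawing. The two methyl groups stay on C5, the fluorophenyl ring stays on C9, and the hydrogen stays on C8.

The path between these two structures is the subject from here on. Here the level is B3LYP-D3(BJ)/def2-SVP in the gas phase, energies are told in electronic energy and a barrier is measured from the complex of the two partners, save where something else is named. The bond orders are of Wiberg's kind, in the IAO basis.

The atoms to look at are C5 and C9, and O7 and C8: in the calculation, the point at 2% of the stretch of the path in which the bonds change has an electronic energy at B3LYP-D3(BJ)/def2-SVP in the gas phase of 10.6 kcal/mol above the complex of the two partners, with 2.82 Å for C5-C9 (bond order 0.04), 2.36 Å for O7-C8 (0.09).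

Where does the transition state lie? 37% of the stretch of the path in which the bonds change lies before the transition state.

How far have the two forming bonds come at that saddle point? Early or late is judged here by the bond orders: on average the two forming bonds have come 32% of their way at the transition state (early under 40%, late over 60%), which makes it early; the place on the way, in per cent of the stretch, is a second measure.

And how high does it stand? The computed path has a barrier that comes to 21.5 kcal/mol above the complex of the two partners, in electronic energy at B3LYP-D3(BJ)/def2-SVP in the gas phase. Beside it stands a barrier that comes to 30.3 kcal/mol above the complex of the two partners, in electronic energy at ωB97M-V/def2-TZVP//B3LYP-D3(BJ)/def2-SVP in the gas phase.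

Along the path the bonds change in one stage.

Then the eye returns to C5-C9 and O7-C8: the point at 73% of the stretch of the path in which the bonds change has an electronic energy at B3LYP-D3(BJ)/def2-SVP in the gas phase of 6.6 kcal/mol below the complex of the two partners, with 2.06 Å for C5-C9 (bond order 0.70), 1.44 Å for O7-C8 (0.98).

The point at 73% of that stretch is not the path's end: its energy stands 40.8 kcal/mol above the minimum at the product end of the path. For the whole step the calculation has a reaction energy of -47.4 kcal/mol between the minima at the two ends of the path, in electronic energy at B3LYP-D3(BJ)/def2-SVP in the gas phase. Oxidised sulfur needs a larger basis than def2-SVP. With the geometries unchanged, a better level, ωB97M-V/def2-TZVP, gives this step a reaction energy of -39.0 kcal/mol.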